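We have on the board `N#C[C:8]#[C:2]C#N.C[BH:1]C>>C[B:1](C)/[C:8](C#N)=[CH:2]/C#N`. C8 and C2 are the two carbons of the triple bond, and each of them bears a cyano group. The boron atom B1 bears two methyl groups and H1. Reading across the arrow, C8-B1 forms, C2-H1 forms and B1-H1 breaks, while C8-C2 is drawn as a double bond on the right. The step drawn here, read from left to right, is a hydroboration of an alkyne by a free monomeric borane, boron and hydrogen adding to one side over four centres.

What should we make of this from the structures alone? The forecaster pictured one concerted four-centre event with no intermediate. It reasoned that the two cyano groups would make the triple bond very electron-poor. The forecaster expected a weaker boron-carbon interaction for that reason. It expected the hydride transfer to C2 to be eased, mistakenly crediting the cyano group on C2 with stabilizing the developing negative charge; hydride attack at C2 pushes that charge toward C8, so the role belongs to the cyano group on C8. The forecaster judged that a strongly Lewis acidic monomeric borane would keep the barrier low. It concluded that the saddle point should lie somewhat above that of a simple alkyne. For the whole step the forecaster reasoned that a weak alkyne pi bond and the boron-hydrogen bond would be traded for strong new sigma bonds. It expected the product to gain some conjugation between the empty boron orbital and the new alkene, but it thought the cyano groups would compete for that density. The forecaster concluded that the step should be strongly exothermic.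

Let us fix our convention: the level is ωB97M-V/def2-TZVP//B3LYP-D3(BJ)/def2-SVP in the gas phase and the energies are given in electronic energy, unless something else is named; a barrier is counted from the separated molecules. Now the height of the climb. The calculation gives a barrier of 9.3 kcal/mol in electronic energy above the separated molecules at ωB97M-V/def2-TZVP//B3LYP-D3(BJ)/def2-SVP in the gas phase. The blind forecast of 11.0 kcal/mol for the barrier in electronic energy above the separated molecules at ωB97M-V/def2-TZVP//B3LYP-D3(BJ)/def2-SVP in the gas phase came out 1.7 kcal/mol too high, which counts as a hit.

We can also start the count at the complex that the two partners form. That zero carries a barrier of 12.0 kcal/mol in electronic energy above the complex of the two partners at ωB97M-V/def2-TZVP//B3LYP-D3(BJ)/def2-SVP in the gas phase. And how far apart do the two zeros lie? Counted from the complex of the two partners the barrier in electronic energy at B3LYP-D3(BJ)/def2-SVP in the gas phase is 3.4 kcal/mol higher than counted from the separated molecules. Keep basis-set superposition in mind: with a double-zeta basis, partners that sit close use each other's basis functions, so the complex and the saddle point both come out a few kcal/mol too low relative to the separated molecules.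

Now we keep the structures and change the method. With the saddle point and the minima on both sides kept as optimised at B3LYP-D3(BJ)/def2-SVP, the barrier in electronic energy above the separated molecules in the gas phase comes to 9.0 kcal/mol at B3LYP-D3(BJ)/def2-SVP, 9.5 kcal/mol at B3LYP-D3(BJ)/6-31G(d), 11.6 kcal/mol at B3LYP-D3(BJ)/def2-TZVP, 8.6 kcal/mol at M06-2X/6-31G(d) and 9.3 kcal/mol at ωB97M-V/def2-TZVP. Let us take the shifts one by one. Going from B3LYP-D3(BJ)/def2-SVP to B3LYP-D3(BJ)/6-31G(d)//B3LYP-D3(BJ)/def2-SVP, in electronic energy in the gas phase, moves the barrier, counted from the separated molecules, by 0.5 kcal/mol, which counts as about the same. Next, going from B3LYP-D3(BJ)/def2-SVP to M06-2X/6-31G(d)//B3LYP-D3(BJ)/def2-SVP, in electronic energy in the gas phase, moves the barrier, counted from the separated molecules, by 0.4 kcal/mol, which counts as about the same. For the third pair, going from B3LYP-D3(BJ)/def2-SVP to B3LYP-D3(BJ)/def2-TZVP//B3LYP-D3(BJ)/def2-SVP, in electronic energy in the gas phase, raises the barrier, counted from the separated molecules, by 2.6 kcal/mol.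

Last we put a continuum around the molecules. Going from the gas phase to a conductor-like polarizable continuum model of acetonitrile at B3LYP-D3(BJ)/def2-SVP, in electronic energy, moves the barrier, counted from the separated molecules, by 0.2 kcal/mol, which counts as about the same. The second acetonitrile model comes next: going from the gas phase to the SMD (solvation model based on density) continuum model of acetonitrile at B3LYP-D3(BJ)/def2-SVP, in electronic energy, moves the barrier, counted from the separated molecules, by 0.1 kcal/mol, which counts as about the same. Over in toluene, going from the gas phase to a conductor-like polarizable continuum model of toluene at B3LYP-D3(BJ)/def2-SVP, in electronic energy, moves the barrier, counted from the separated molecules, by 0.1 kcal/mol, which counts as about the same. The other toluene model completes the set: going from the gas phase to the SMD (solvation model based on density) continuum model of toluene at B3LYP-D3(BJ)/def2-SVP, in electronic energy, moves the barrier, counted from the separated molecules, by 0.6 kcal/mol, which counts as about the same.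

Where does the step lead? The path closes with a reaction energy of -56.4 kcal/mol in electronic energy between the minima at the two ends of the path at ωB97M-V/def2-TZVP//B3LYP-D3(BJ)/def2-SVP in the gas phase. The geometries' own method shows a reaction energy of -52.6 kcal/mol in electronic energy between the minima at the two ends of the path at B3LYP-D3(BJ)/def2-SVP in the gas phase. The two sides show a reaction energy of -59.0 kcal/mol in electronic energy between the separate, relaxed molecules of the two sides at ωB97M-V/def2-TZVP//B3LYP-D3(BJ)/def2-SVP in the gas phase. On the energy of the whole step, the blind forecast of -35.0 kcal/mol for the reaction energy in electronic energy between the separate, relaxed molecules of the two sides at ωB97M-V/def2-TZVP//B3LYP-D3(BJ)/def2-SVP in the gas phase came out 24.0 kcal/mol too high.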